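Note to self on this step: `CCCc1ccc[n:7][c:2]1[N:6]=[N+:3]=[N-:1]>>CCCc1ccc[n:7]2[c:2]1[n:6][n:3][n:1]2`. On first sight of the structures the forecaster reasoned that the ring nitrogen N7 would attack the terminal nitrogen N1 of the azide chain and close a new ring on the pyridine. The step drawn here, read from left to right, is an azide-tetrazole ring closure.

Reading the drawing first. C2 is bonded to N7 and to N6, and its other ring neighbour is the carbon with the propyl group. N6 starts the chain to N3 and N1. N6 and N3 are drawn doubly bonded, N3 and N1 likewise, with a formal plus on N3 and a formal minus on N1. On the right, N7-N1 forms and the formal charges are gone. The new ring of the product has five atoms and shares an edge with the six-membered pyridine ring.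

Now the forecaster's line of thought. The forecaster judged the lone pair on N7 to be weakly basic and N1 to be a weak electrophile. It concluded that the azide would have to bend substantially and that the bending would cost energy before bonding repaid it. The forecaster expected that cost to appear in the barrier. It reasoned that the propyl group would nudge the azide toward the reactive orientation and that this would help slightly. At the saddle point it expected the forming N7-N1 bond to stand between the final bond and the open contact of the reactant. The forecaster concluded that an azide already bent and a bond partly made would put the transition state centrally along the path.

Now the calculation. The path has a single stage. The level is ωB97M-V/def2-TZVP//B3LYP-D3(BJ)/def2-SVP in the gas phase and the energies are given in free energy (harmonic, 1 M), unless something else is named; a barrier is counted from the minimum at the reactant end of the path. For the whole step the calculation gives a reaction energy of -4.0 kcal/mol in free energy (harmonic, 1 M) between the minima at the two ends of the path at ωB97M-V/def2-TZVP//B3LYP-D3(BJ)/def2-SVP in the gas phase. Closing the ring takes a barrier in free energy (harmonic, 1 M) above the minimum at the reactant end of the path at ωB97M-V/def2-TZVP//B3LYP-D3(BJ)/def2-SVP in the gas phase that comes to 19.7 kcal/mol. The blind forecast of 24.0 kcal/mol for the barrier in free energy (harmonic, 1 M) above the minimum at the reactant end of the path at ωB97M-V/def2-TZVP//B3LYP-D3(BJ)/def2-SVP in the gas phase lies 4.3 kcal/mol over the calculated value.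

On to the new bond. The optimised saddle point has N7-N1 at 2.00 Å at the transition state. The forecast of 2.00 Å for N7-N1 is exactly the calculated value and counts as a hit. The finished bond has N7-N1 at 1.35 Å at the product end of the path.

Charges and bond orders next. By bond order is meant the Wiberg bond order in the IAO basis, by charge the IAO charge, at B3LYP-D3(BJ)/def2-SVP. The ring nitrogen has a charge of -0.31 e on N7 at the reactant end of the path and a charge of -0.18 e on N7 at the transition state. The azide end has a charge of -0.14 e on N1 at the reactant end of the path and a charge of -0.08 e on N1 at the transition state. The saddle point itself shows an N7-N1 bond order of 0.43, a C2-N6 bond order of 1.16 and an N3-N1 bond order of 2.10. N7-N1 stands at 35% of its change in bond order. On the position along the path, the blind forecast that the transition state would be central does not hold: the saddle point is early.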